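Groups at the reacting atoms, as drawn in `C[C@@H:7]1[CH:8]=[C:1](C(F)(F)F)[CH2:9][C:2]1=[O:3]>>C/[CH:7]=[CH:8]\[C:1](C(F)(F)F)=[CH2:9].[C-:2]#[O+:3]`: a methyl group and a hydrogen on C7, two hydrogens on C9, and both of those carbons bonded to the carbonyl carbon C2. As drawn, from left to right, this step is a cheletropic loss of carbon monoxide from a cyclic ketone to a diene.

The ketone `C[C@@H:7]1[CH:8]=[C:1](C(F)(F)F)[CH2:9][C:2]1=[O:3]` is a five-membered ring, running C2, C7, C8, C1, C9 and back to C2, with the ring double bond between C8 and C1. C1 carries the trifluoromethyl group, and C7 is the one stereocentre. C2 bears no hydrogen, just O3 and its two ring neighbours. Two bonds break, C7-C2 and C9-C2, and C2 leaves the ring with O3 as carbon monoxide, where C2-O3 is drawn as a triple bond, with a formal minus on C2 and a formal plus on O3. In the open-chain diene, C7-C8 rises to a double bond, C1-C9 rises to a double bond, and C8-C1 drops to a single bond. C9 is now a terminal methylene, and the double bond at C7 is drawn cis.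

The geometries come from B3LYP-D3(BJ)/def2-SVP; the barriers, electronic energies in the gas phase, count from the reactant at its lowest located minimum. This step's barrier is 56.6 kcal/mol at B3LYP-D3(BJ)/def2-SVP and 52.9 kcal/mol at B3LYP-D3(BJ)/def2-TZVP: it moves by -3.7 kcal/mol. Among the 386 steps of its class computed alike the median move is -3.5 kcal/mol; between -4.0 kcal/mol and -2.7 kcal/mol lie eight of ten: this step lies inside that span. An estimate for a next step of the class computed alike: its barrier at B3LYP-D3(BJ)/def2-SVP and the class's median on top, 0.8 kcal/mol either way, for the barrier at B3LYP-D3(BJ)/def2-TZVP; eight of ten or more of the counted steps bear that out. Left as it stands, this step's 56.6 kcal/mol at B3LYP-D3(BJ)/def2-SVP lies 3.7 kcal/mol from its barrier at B3LYP-D3(BJ)/def2-TZVP; once the median is added the distance is 0.2 kcal/mol (the sum: 53.1 kcal/mol): within the allowance. This step belongs to the 386 steps counted.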